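`CC(=O)O[C:3]1=[C:6](C)[CH2:4][O:1][C:9](=O)[CH2:5]1>>CC(=O)O[C:3]([C:6](C)=[CH2:4])=[CH2:5].O=[C:9]=[O:1]` and `CC(=O)[C:3]1=[C:6](C)[CH2:4][O:1][C:9](=O)[CH2:5]1>>CC(=O)[C:3]([C:6](C)=[CH2:4])=[CH2:5].O=[C:9]=[O:1]`

The two reactions shown share their class: either one, taken from left to right as drawn, is a retro-hetero-Diels-Alder loss of carbon dioxide from a 3,6-dihydro-2-pyranone to a diene.

Same in both: the left-hand side is a six-membered ring with one oxygen in it and a carbonyl group, and the right-hand side is an open-chain diene plus carbon dioxide. In the acetoxy member and the acetyl member alike, C3 is double-bonded to C6, C6 carries a methyl group and is joined to the methylene carbon C4, C4 to O1, O1 to the carbonyl carbon C9, C9 to the methylene carbon C5, and C5 to C3. On the right-hand side, C5-C9 breaks and C4-O1 breaks, so the ring is open. O1-C9 rises to a double bond, and C9 and O1 stand in carbon dioxide. C5-C3 rises to a double bond, C6-C4 rises to a double bond, and C3-C6 drops to a single bond. C5 and C4 are now the two methylene ends of the diene. The one changed group is on C3: the acetoxy member has an acetoxy group, bonded through its single-bonded oxygen, and the acetyl member has an acetyl group, bonded through its carbonyl carbon. On the left-hand side, that group sits on the ring atom C3, next to C5 and C6. On the right-hand side, it sits on C3 of the diene, between C5 and C6.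

The four numbers rest on the structures optimised at B3LYP-D3(BJ)/def2-SVP, on which the harmonic frequencies are computed at the same level; a difference of 1.0 kcal/mol or less is too close to call; above that, the lower reaction energy is the more negative or less positive one; either member's reaction energy is a difference between the separate, relaxed molecules of the two sides: right-hand side less left-hand side; the level B3LYP-D3(BJ)/def2-SVP and the gas phase are common to the four reaction energies; in the free energies the temperature is 298.15 K and each molecule is an ideal gas at 1 atm; where one molecule becomes two, vibration is traded for the free motion of a further molecule, and the entropy so gained puts the reaction energy in free energy below the electronic one. In electronic energy, 4.3 kcal/mol is computed as the reaction energy of the acetoxy member, 5.9 kcal/mol as that of the acetyl member: a difference of 1.6 kcal/mol, and the acetoxy member lies lower. Taken in free energy, the reaction energy is -9.9 kcal/mol in the acetoxy member's case and -8.3 kcal/mol in the acetyl member's, so that the acetoxy member lies 1.6 kcal/mol lower. The acetyl member's reaction energy less the acetoxy member's equals the energy of an exchange on paper, in which the acetyl member's reaction runs forwards and the acetoxy member's backwards. The shifts from electronic energy to free energy are -14.2 kcal/mol (the acetoxy member) and -14.2 kcal/mol (the acetyl member): the difference stays at +1.6 kcal/mol, the same to the tenth. The count for this class covers 300 pairs built from 247 reactions: this change of the kind of energy shifts a reaction energy by 14.4 kcal/mol and the difference within a pair by 0.5 kcal/mol, median sizes; in eight pairs out of ten the difference changes by at most 1.2 kcal/mol; of 215 pairs with a lower member in electronic energy, that member is still the lower in free energy in 176, the other one in 1, and the call is too close in 38; this pair was itself counted. For one more pair from the class, take the difference in free energy to be its value in electronic energy: within 1.2 kcal/mol of that value eight times out of ten; in 176 of the 215 ranked pairs the lower member stays the same; one reaction energy alone shifts by 14.4 kcal/mol in the median, at least double the 0.5 kcal/mol of a difference; the accuracy of the harmonic treatment is not what these counts test. The rule holds exactly here: the difference is the same to the tenth at both settings; the ranking is the same both times: the acetoxy member lies lower in electronic energy and in free energy.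

How often such an estimate holds was counted on some computed cases of the class; for further cases it may hold less often.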